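The bonds to be made and broken carry their atom labels in the reaction as drawn: `[BH3-:5][NH3+:9].Brc1ccc([C:3](C2CC2)=[O:7])cc1>>[BH2:5][NH2:9].Brc1ccc([C@@H:3](C2CC2)[OH:7])cc1`. As drawn, from left to right, this step is a transfer of two hydrogens from an amine borane to a carbonyl group. H5-C3 is a new bond, and H9-O7 is a new bond. H9-N9 breaks, and B5-H5 breaks. C3-O7 drops to a single bond.

The reagent is a small molecule with two heavy atoms, boron B5 and nitrogen N9, and three hydrogens on each of them. Formal charges are drawn on both atoms: minus on B5, plus on N9. H5 is one of the three hydrogens on B5, and H9 is one of the three on N9. The two remaining hydrogens on each atom appear in none of the bond changes. B5 and N9 are joined by a single line on both sides of the arrow.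

The other partner is a ketone, with C3 as its carbonyl carbon and O7 as its carbonyl oxygen. Besides O7, C3 carries two carbon groups: a cyclopropyl group and a phenyl ring with a bromine para to the point of attachment. Neither C3 nor O7 bears a hydrogen in the ketone. Both carbon groups are drawn unchanged on the right.

Two neutral molecules stand on the right. In the alcohol, C3 now bears the former H5 and is drawn with one defined configuration, and O7 is a hydroxyl oxygen bearing the former H9. In the other product, B5 and N9 each bear two hydrogens and no formal charge.

Gas phase, electronic energies, barriers from the separated molecules; the geometries come from B3LYP-D3(BJ)/def2-SVP. +3.6 kcal/mol: by so much this step's barrier moves from B3LYP-D3(BJ)/def2-SVP, 3.3 kcal/mol, to B3LYP-D3(BJ)/def2-TZVP, 6.9 kcal/mol. Among the 34 steps of its class computed alike the median move is +3.5 kcal/mol; between +3.1 kcal/mol and +4.0 kcal/mol lie eight of ten: this step lies inside that span. The barrier at B3LYP-D3(BJ)/def2-SVP with the class's median added came within 0.5 kcal/mol of the barrier at B3LYP-D3(BJ)/def2-TZVP in eight of ten or more of these steps: allow for as much on a next step of the class. This step's own sum, 6.8 kcal/mol, misses its barrier at B3LYP-D3(BJ)/def2-TZVP by 0.1 kcal/mol: within the allowance.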